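A forecaster who sees only the structures, the bonds that change, the level and the medium has no number from the calculation at hand. The reaction as drawn is `[c:3]12c(cccc1)C(O[C@@H](CCCCCC)[CH:4]2)=O.S([CH:2]=[CH2:9])(=O)(=O)c1ccccc1>>c1cc2[c:3]([C@H:4]([CH2:9][CH:2]S(c3ccccc3)(=O)=O)[C@H](CCCCCC)OC2=O)cc1`. The substrate contains a six-membered lactone ring with a hexyl chain on one ring carbon. Its unpaired electron sits at C4, which is bonded to that carbon and to the aromatic carbon C3. In the phenyl vinyl sulfone the sulfonyl group stands on C2, and C9 is the terminal carbon of the alkene. In the product C4-C9 is a new bond, C9-C2 turns into a single bond, and C2 carries the unpaired electron beside the sulfonyl group. The drawing shows an attack of a carbon radical on an alkene bearing an acceptor group.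

The forecaster reasoned that the radical at C4 was strongly delocalised into the aromatic ring through C3 and that addition gave up this delocalisation. Only modest stabilisation from the sulfonyl group was expected for the new radical, and the step should therefore be only moderately exothermic. The forecaster argued that the benzylic radical could donate towards the electron-poor alkene, and that this polar assistance should lower the barrier somewhat. The forecaster mistakenly expected the alkene to approach the face opposite the hexyl chain, at a small cost in energy, whereas the drawn product has the new bond on the same face as that chain. It reasoned that the two partners in the gas phase would be kept together by attraction between their aromatic rings and polar groups. The forecaster thought that part of this attraction would be lost at the ordered transition state, and that the barrier from the bound partners should be larger than from separated ones. A stabilised radical adding with limited driving force should give a transition state somewhat later than for reactive alkyl radicals, though fairly early in character.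

OrbMol v2 (a neural network potential) supplied both geometries and energies. The zero is the two partners' complex, in gas-phase electronic energy. The calculation assigns the step a -13.0 kcal/mol reaction energy between the two end minima. For the addition itself it yields a barrier of 13.7 kcal/mol. The blind guess of 11.0 kcal/mol for the barrier lay 2.7 kcal/mol too low. A single conformer and arrangement of the partners was followed, and a lower one is not ruled out.

The geometry comes next. The alkene bond shows C9-C2 at 1.32 Å at the reactant end, C9-C2 at 1.36 Å at the saddle point and C9-C2 at 1.48 Å in the path's last minimum. The ring bond beside the radical carbon has C3-C4 at 1.39 Å at the path's reactant end, C3-C4 at 1.44 Å in the transition structure and C3-C4 at 1.51 Å at the product end of the path. The new bond, finally, shows C4-C9 measuring 1.55 Å at the path's end and C4-C9 at 2.17 Å in the transition state. The forecast of 2.27 Å for C4-C9 lay 0.10 Å too long. The potential mimics ωB97M-V in def2-TZVPD.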